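`O[O:3][C@@H:6](O)[CH:9]=[O:7]`

The question is which bonds change in the step of this one molecule, and how large its barrier is. As drawn, the reactant is an open chain of two carbons that holds no ring: C6 bears one hydrogen, a hydroxyl group and a hydroperoxy group attached through O3, and its neighbour C9 is an aldehyde carbon with one hydrogen and a double bond to O7: `O[O:3][C@@H:6](O)[CH:9]=[O:7]>>O[O:3][C@H:9]1[O:7][C@@H:6]1O`. Two carbon-oxygen bonds form, a carbon-oxygen bond breaks and a carbon-oxygen double bond becomes a single bond: this step and the other members of its class, steps that start from one molecule, taken from two public data sets and computed anew, share this pattern of bonds. In the steps of one class the same bonds change and the same ones share an atom; the members have at most 10 non-hydrogen atoms. The hydroperoxy group changes carbon in this step. C6-O3 breaks, and C9-O3 forms. The aldehyde oxygen O7 takes up the place that O3 gives up on C6: C6-O7 forms. C9-O7 drops to a single bond. Each of the two carbons therefore exchanges one partner: C6 gives up O3 for O7, and C9 receives O3 while its link to O7 is reduced by one bond. At the saddle point the reacting atoms form a ring of four atoms. The product is new in its three-membered ring of C6, O7 and C9: C9 now bears the hydroperoxy group and one hydrogen, and C6 bears the hydroxyl group and one hydrogen. In this class one molecule passes through the saddle point; its barriers here are measured from the minimum at the reactant end of the path, at B3LYP-D3(BJ)/def2-SVP, gas phase, on that level's own geometries and harmonic frequencies. The energy that vibrations keep at absolute zero, the zero-point energy, differs between starting point and saddle point: that difference is added to the electronic barrier. This step has an electronic barrier of 55.9 kcal/mol; with zero-point energy it stands at 53.9 kcal/mol: a correction of -2.0 kcal/mol. 65 steps of the class are counted: their median correction is -1.8 kcal/mol, and four of five run from -3.2 kcal/mol to -1.1 kcal/mol; this step's correction lies inside that range. With only the electronic barrier of a further step in hand: take off 1.8 kcal/mol, keep 1.4 kcal/mol as margin; at least four of five counted steps lay inside. Checked on this step itself: 54.1 kcal/mol from the rule, 53.9 kcal/mol from the calculation, a distance of 0.2 kcal/mol, inside the margin.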